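Question: for the rearrangement `C[S@@+:2]([CH2:7][CH:5]=[CH2:9])[CH-:4]C#N>>C[S:2][C@H:4](C#N)[CH2:9][CH:5]=[CH2:7]`, how high is the barrier, how long are the two changing bonds at the transition state, and where on the path does that transition state lie?

The forecaster could see the two drawn structures, the bonds that change, the level and the medium. It could see no energy, no distance and no bond order. The reactant `[CH2:9]=[CH:5][CH2:7][S@+:2](C)[CH-:4]C#N` carries a formal positive charge on S2 and a formal negative charge on C4, which also bears the cyano group. S2 holds a methyl group and the allyl chain through C7. In the product `[CH2:7]=[CH:5][CH2:9][C@@H:4](C#N)[S:2]C` both formal charges are gone. C9-C4 forms and C7-S2 breaks. C5-C7 rises to a double bond, and C9-C5 drops to a single bond. The reacting atoms S2, C7, C5, C9 and C4 close a ring of five atoms at the transition state.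

The forecaster reasoned that a charged ylide turning into a neutral sulfide should release a great deal of energy. From this it expected a transition state that would look like the reactant, with both changing bonds still long. The forecaster thought that the cyano group should make C4 less nucleophilic, and it reasoned that this should push the barrier toward the middle of the range it assumed for rearrangements of this kind. For the geometry it guessed a stretched C7-S2 contact and a C9-C4 contact still beyond a formed bond.

Now the calculation, geometry to begin with. It locates a saddle point with a single imaginary frequency of 213i cm-1. The sulfur-carbon bond starts from a C7-S2 distance of 1.91 Å at the reactant end of the path, and the new carbon-carbon bond ends as a C9-C4 distance of 1.54 Å at the product end of the path. Between these ends the calculation gives 2.69 Å for C9-C4 and 2.38 Å for C7-S2 at the transition state.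

How far have the bonds changed there? A word on the terms: by bond order is meant the Wiberg bond order in the IAO basis, by charge the IAO charge, at B3LYP-D3(BJ)/def2-SVP. The calculation gives C7-S2 with a bond order of 0.39 at the transition state and C9-C4 with a bond order of 0.20. Expressed as progress, C7-S2 has made 51% of its change in bond order, while C9-C4 has made 19% of its change in bond order. The allyl chain shows C5-C7 with a bond order of 1.35 and C9-C5 with a bond order of 1.65. As for the sequence, along the path C7-S2 changes before C9-C4, and along the path the bonds change in one stage. The charges tell where the electrons go: the calculation puts 0.73 e on S2 at the reactant end of the path and -0.62 e on C4. At the saddle point it puts 0.50 e on S2 at the transition state and -0.48 e on C4.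

The energies remain, and their convention comes with them: barriers are counted from the minimum at the reactant end of the path; unless something else is named they are given in electronic energy, in the gas phase, at B3LYP-D3(BJ)/def2-TZVP//B3LYP-D3(BJ)/def2-SVP. The calculation gives a barrier of 8.1 kcal/mol in electronic energy above the minimum at the reactant end of the path at B3LYP-D3(BJ)/def2-TZVP//B3LYP-D3(BJ)/def2-SVP in the gas phase. For the whole step it gives a reaction energy of -33.0 kcal/mol in electronic energy between the minima at the two ends of the path at B3LYP-D3(BJ)/def2-TZVP//B3LYP-D3(BJ)/def2-SVP in the gas phase.

The verdicts follow, guess by guess. On the energy, the blind forecast of 15.0 kcal/mol for the barrier in electronic energy above the minimum at the reactant end of the path at B3LYP-D3(BJ)/def2-TZVP//B3LYP-D3(BJ)/def2-SVP in the gas phase came out 6.9 kcal/mol too high. On the forming bond, the blind forecast of 2.35 Å for C9-C4 at the transition state came out 0.34 Å too short. On the breaking bond, the forecast of 2.30 Å for C7-S2 came out 0.08 Å too short, which counts as a hit. On the place along the path, the blind forecast that the transition state would be early holds: this is an early transition state.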